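`F[C:8]([CH:7]=[CH2:2])=[CH2:1].C[C:3]([N+](=O)[O-])=[CH2:9]`

Start with what the drawings show. The first partner in every member is a butadiene chain, C1, C8, C7, C2, with methylene groups at C1 and C2 and a single hydrogen on C7. The second partner never changes: `[CH2:9]=[C:3](C)[N+](=O)[O-]`, an alkene whose C3 bears both a methyl group and a nitro group, while C9 is a plain methylene end. The fluoro member serves as the written example: `F[C:8]([CH:7]=[CH2:2])=[CH2:1].C[C:3]([N+](=O)[O-])=[CH2:9]>>C[C@@:3]1([N+](=O)[O-])[CH2:1][C:8](F)=[CH:7][CH2:2][CH2:9]1`.

Which bonds have to change to get from left to right? C2-C9 forms and C1-C3 forms, two new bonds between the partners. Within the four-carbon chain, C2-C7 drops to a single bond, C8-C1 drops to a single bond, and C7-C8 rises to a double bond. In the alkene, C9-C3 drops to a single bond. The reacting atoms form a ring of six atoms at the transition state, and the product is a cyclohexene with a quaternary carbon at C3.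

What differs from member to member, and where does it sit? Only the group on C8. It is fluoro in `[CH2:2]=[CH:7][C:8](=[CH2:1])F`, bromo in `[CH2:2]=[CH:7][C:8](=[CH2:1])Br`, trifluoromethyl in `[CH2:2]=[CH:7][C:8](=[CH2:1])C(F)(F)F`, chloro in `[CH2:2]=[CH:7][C:8](=[CH2:1])Cl`, cyano in `[CH2:2]=[CH:7][C:8](=[CH2:1])C#N` and methyl in `[CH2:2]=[CH:7][C:8](=[CH2:1])C`. C8 is an inner carbon of the chain; it takes up no new bond itself. Its neighbour C1 does, and the atom that C1 meets is C3, the carbon with the nitro and methyl groups. The varied group is thus one atom away from the new bond C1-C3 and two atoms away from C2, where the other new bond begins. In the product it stands on the ring double bond C7-C8. As drawn, the members fall into two groups: three attach a halogen atom directly to C8 (fluoro, chloro, bromo), and three attach a carbon atom (methyl, trifluoromethyl, cyano).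

How high is the climb in each case? A convention is needed before any value: unless something else is named, an energy here is an electronic energy at ωB97M-V/def2-TZVP on geometries from B3LYP-D3(BJ)/def2-SVP in the gas phase, and a barrier is counted from the separated molecules. Each member's transition state is the exo one; the endo paths are not compared here. Among the halogens, the barrier in electronic energy above the separated molecules at ωB97M-V/def2-TZVP//B3LYP-D3(BJ)/def2-SVP in the gas phase for the bromo member, 17.6 kcal/mol, is lower than that for the fluoro member, 19.0 kcal/mol. Going on from bromine to a carbon-bound group, the barrier in electronic energy above the separated molecules at ωB97M-V/def2-TZVP//B3LYP-D3(BJ)/def2-SVP in the gas phase for the trifluoromethyl member, 16.0 kcal/mol, is lower than that for the bromo member, 17.6 kcal/mol. Back to a halogen, the barrier in electronic energy above the separated molecules at ωB97M-V/def2-TZVP//B3LYP-D3(BJ)/def2-SVP in the gas phase for the chloro member, 17.9 kcal/mol, is higher than that for the trifluoromethyl member, 16.0 kcal/mol. For the next pair, the barrier in electronic energy above the separated molecules at ωB97M-V/def2-TZVP//B3LYP-D3(BJ)/def2-SVP in the gas phase for the chloro member, 17.9 kcal/mol, and that for the cyano member, 17.6 kcal/mol, are about the same. For the final pair, the barrier in electronic energy above the separated molecules at ωB97M-V/def2-TZVP//B3LYP-D3(BJ)/def2-SVP in the gas phase for the cyano member, 17.6 kcal/mol, and that for the methyl member, 18.3 kcal/mol, are about the same. Over the whole set the calculation returns a range of 3.0 kcal/mol between the lowest and the highest value of the barrier in electronic energy above the separated molecules at ωB97M-V/def2-TZVP//B3LYP-D3(BJ)/def2-SVP in the gas phase in the series, and the lowest barrier in electronic energy above the separated molecules at ωB97M-V/def2-TZVP//B3LYP-D3(BJ)/def2-SVP in the gas phase in the series is 16.0 kcal/mol, for the trifluoromethyl member.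

Do the geometries' own energies spread the members to the same extent? There the calculation gives a range of 3.3 kcal/mol between the lowest and the highest value of the barrier in electronic energy above the separated molecules at B3LYP-D3(BJ)/def2-SVP in the gas phase in the series.

How far have the two new bonds come at the saddle point? One more convention is needed: bond orders are Wiberg bond orders in the IAO basis, at B3LYP-D3(BJ)/def2-SVP. In the fluoro case C2-C9 stands at 43% of its change in bond order at the transition state of the fluoro member, while C1-C3 stands at 25% of its change in bond order. On the sequence, at the transition state of the fluoro member, C2-C9 is further along than C1-C3. The methyl case is next: C2-C9 stands at 43% of its change in bond order at the transition state of the methyl member, and C1-C3 stands at 24% of its change in bond order. Here too a sequence is given: at the transition state of the methyl member, C2-C9 is further along than C1-C3. For the cyano member the optimised structure has a synchronicity of 0.82 at the transition state of the cyano member, and for the fluoro member a synchronicity of 0.73 at the transition state of the fluoro member. Regarding the place of the saddle point along the path, the transition state is early in all six members.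

What about the length of the bond next to the varied group? The saddle point of the fluoro member shows C1-C3 at 2.47 Å at the transition state of the fluoro member. That of the cyano member shows C1-C3 at 2.41 Å at the transition state of the cyano member. That of the trifluoromethyl member shows C1-C3 at 2.43 Å at the transition state of the trifluoromethyl member.

One quantity remains, the energy difference between the two partners and the cyclohexene. The varied group sits on a double-bond carbon on both sides of the arrow: on C8-C1 in the diene, on C7-C8 in the product. For the six members the computed values stand as follows: in rising order of the reaction energy in electronic energy between the separate, relaxed molecules of the two sides at ωB97M-V/def2-TZVP//B3LYP-D3(BJ)/def2-SVP in the gas phase: the trifluoromethyl member, -52.6 kcal/mol; the cyano member, -50.8 kcal/mol, and the bromo member, -50.7 kcal/mol, and the chloro member, -50.5 kcal/mol, and the methyl member, -50.5 kcal/mol, about the same; the fluoro member, -49.4 kcal/mol.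

Does the reaction energy go along with the barrier here?

Among the six members, in every pair that differs in both, the lower barrier in electronic energy above the separated molecules at ωB97M-V/def2-TZVP//B3LYP-D3(BJ)/def2-SVP in the gas phase goes with the lower reaction energy between the separate, relaxed molecules of the two sides.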